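`COC(=O)[CH:4]=[N+:5]=[N-:2].COC(=O)[C:3]#[N:6]`

C4-C3 and N2-N6 are the two new bonds you have to find in `COC(=O)[CH:4]=[N+:5]=[N-:2].COC(=O)[C:3]#[N:6]>>COC(=O)[C@H:4]1[N:5]=[N:2][N:6]=[C:3]1C(=O)OC`. As drawn, from left to right, this step is a 1,3-dipolar cycloaddition of a diazo compound to a cyano group. What are you looking at on the left? The diazo compound has C4 carrying one hydrogen and a methyl ester group. C4 is doubly bonded to N5, which bears the formal positive charge, and N2 stands at the end of the chain with the formal negative charge. Its partner has C3 carrying a methyl ester group and triply bonded to N6. Which bond has to break outright? None, as drawn. C4-C3 joins the two carbons, and N2-N6 joins the terminal nitrogen of each molecule. C4-N5 drops to a single bond, and C3-N6 is drawn as a double bond in the product. What do you have on the right? A new five-membered ring of C4, N5, N2, N6 and C3, in which C4 is a stereocentre bearing its hydrogen and ester group. Barriers from the separated molecules, in electronic energy, in the gas phase, on geometries optimised at B3LYP-D3(BJ)/def2-SVP. The barrier of this step: 22.0 kcal/mol at M06-2X/def2-TZVP; 19.3 kcal/mol at ωB97M-V/def2-TZVP; the move, -2.7 kcal/mol. In its class the 57 steps computed alike have a median move of -1.9 kcal/mol; eight of ten of those steps lie between -2.9 kcal/mol and -1.0 kcal/mol: this step lies inside that span. What carries over to a next step computed alike is the barrier at M06-2X/def2-TZVP plus the class's median, with an allowance of 1.0 kcal/mol, as an estimate of the barrier at ωB97M-V/def2-TZVP: for eight of ten or more of the counted steps the allowance was enough. Left as they are, this step's two barriers are 2.7 kcal/mol apart; counting the median in, the sum is 20.1 kcal/mol, the distance 0.8 kcal/mol: within the allowance. The 57 steps counted include this step.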